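`CS/[CH:1]=[CH:3]/[CH:7]=[CH2:8].O=C/[CH:5]=[CH:9]/C(F)(F)F`

Look first at what hangs on the reacting carbons. The dienophile is the same in all four reactions, `O=C/[CH:5]=[CH:9]/C(F)(F)F`: C5 carries the aldehyde group, C9 carries the trifluoromethyl group, and these two carbons share the double bond that takes part. The diene is a chain of four carbons, C1, C3, C7 and C8, with C3-C1 and C8-C7 drawn as double bonds. C8 is a bare methylene end, C3 and C7 each hold one hydrogen, and C1 holds the one group that changes. That group sits directly on a carbon that forms a new bond, with no atom between it and the reacting chain. Among the four dienes, `[CH2:8]=[CH:7]/[CH:3]=[CH:1]/SC` has the methylthio group on C1, `C=C/C=C/OC` the methoxy group, `C=C/C=C/[N+](=O)[O-]` the nitro group and `C=C/C=C/C` the methyl group. Everything else in the four pairs of reactants is identical as drawn.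

The bond changes are shared as well, and the labelled reaction of the methylthio member can stand for all of them: `CS/[CH:1]=[CH:3]/[CH:7]=[CH2:8].O=C/[CH:5]=[CH:9]/C(F)(F)F>>CS[C@@H:1]1[CH:3]=[CH:7][CH2:8][C@H:9](C(F)(F)F)[C@H:5]1C=O`. Two bonds form. C8-C9 forms between the bare end of the diene and the carbon with the trifluoromethyl group, and C1-C5 forms between the substituted end of the diene and the carbon with the aldehyde group. C7-C3 rises to a double bond. C8-C7, C3-C1 and C9-C5 each drop to a single bond. The reacting atoms form a ring of six atoms at the transition state. Each product, for instance `CS[C@@H:1]1[CH:3]=[CH:7][CH2:8][C@H:9](C(F)(F)F)[C@H:5]1C=O`, is a ring of six carbons with one double bond left in it. Three neighbouring ring carbons carry the substituents: the varied group on C1, the aldehyde group on C5 and the trifluoromethyl group on C9.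

As drawn, the four groups fall into three kinds. The methylthio and methoxy groups reach C1 through a two-bonded atom, sulfur or oxygen, that carries a methyl group. The methyl group reaches C1 through a carbon with only hydrogens beyond it. The nitro group reaches C1 through a nitrogen with a formal positive charge, and that nitrogen holds two oxygens, one of them drawn with a formal negative charge.

What should the group on C1 do to the barrier? The forecaster reasoned that the barrier would depend mainly on how far each group would lift the highest occupied orbital of the diene and how much of that orbital would sit on C1. It thought that this orbital would interact with the low-lying empty orbital of the dienophile. The forecaster reasoned that the sulfur lone pair would be high in energy and would push the occupied orbital up sharply, and it expected that the methylthio member would have the lowest barrier. The forecaster reasoned that oxygen would also donate but that its lone pair would sit lower, and it expected that the methoxy member would come next. The forecaster thought that the methyl group would donate only weakly, and it expected that the methyl member would come clearly above both of those. The forecaster argued that the nitro group would pull the occupied orbital down and leave C1 poor in electrons, and it expected that the nitro member would have the highest barrier of the four. It reasoned that a diene and a dienophile both short of electrons would be a mismatch.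

Now to the calculation. What follows is electronic energy at ωB97M-V/def2-TZVP on geometries from B3LYP-D3(BJ)/def2-SVP in the gas phase wherever nothing else is named, with each barrier counted from the separated molecules. Each member's transition state is the exo one; the endo paths are not compared here. Concerning the barriers, the blind forecast that the barriers would rise in the order the methylthio member, the methoxy member, the methyl member and the nitro member holds as far as the calculation tells them apart: in rising order of the barrier in electronic energy above the separated molecules at ωB97M-V/def2-TZVP//B3LYP-D3(BJ)/def2-SVP in the gas phase: the methylthio member, 11.5 kcal/mol, and the methoxy member, 12.1 kcal/mol, about the same; the methyl member, 13.5 kcal/mol; the nitro member, 15.3 kcal/mol. The whole series covers a range of 3.8 kcal/mol between the lowest and the highest value of the barrier in electronic energy above the separated molecules at ωB97M-V/def2-TZVP//B3LYP-D3(BJ)/def2-SVP in the gas phase in the series.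

Now the energy of the whole reaction. In rising order of the reaction energy in electronic energy between the separate, relaxed molecules of the two sides at ωB97M-V/def2-TZVP//B3LYP-D3(BJ)/def2-SVP in the gas phase: the nitro member, -48.4 kcal/mol; the methyl member, -47.0 kcal/mol, and the methylthio member, -46.9 kcal/mol, about the same; the methoxy member, -43.5 kcal/mol. Does the reaction energy go along with the barrier here? Among the four members, in every pair that differs in both, the lower barrier in electronic energy above the separated molecules at ωB97M-V/def2-TZVP//B3LYP-D3(BJ)/def2-SVP in the gas phase goes with the higher reaction energy between the separate, relaxed molecules of the two sides; in one further pair the barrier differs though the reaction energy does not.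

Next come the two new bonds at the transition state. By bond order is meant the Wiberg bond order in the IAO basis, by charge the IAO charge, at B3LYP-D3(BJ)/def2-SVP. The transition state is early in all four members. C8-C9 is further along than C1-C5 at the transition state of the methylthio member, and C8-C9 is further along than C1-C5 at the transition state of the methoxy member. For the other two, at the transition state of the nitro member, C1-C5 is less advanced than C8-C9, and at the transition state of the methyl member, C8-C9 is further along than C1-C5.

Now the lengths of these two bonds, starting at the bare end of the diene. In rising order of the length of C8-C9 at the transition state: the methoxy member, 2.04 Å, and the methylthio member, 2.04 Å, and the methyl member, 2.06 Å, about the same; the nitro member, 2.11 Å. Then comes the bond at the carbon that carries the varied group. In rising order of the length of C1-C5 at the transition state: the nitro member, 2.46 Å; the methyl member, 2.60 Å; the methoxy member, 2.71 Å; the methylthio member, 2.75 Å. Does the C1-C5 distance at the transition state go along with the barrier? Among the four members, in every pair that differs in both, the lower barrier in electronic energy above the separated molecules at ωB97M-V/def2-TZVP//B3LYP-D3(BJ)/def2-SVP in the gas phase goes with the longer C1-C5 distance at the transition state.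

Now the charges on the carbons that form the two new bonds. The bare end of the diene comes up here. In rising order of the charge on C8 at the transition state: the methoxy member, -0.26 e, and the methylthio member, -0.26 e, and the methyl member, -0.25 e, about the same; the nitro member, -0.22 e. On the dienophile, in rising order of the charge on C5 at the transition state: the methoxy member, -0.24 e, and the methylthio member, -0.23 e, and the methyl member, -0.22 e, about the same; the nitro member, -0.18 e. Its other reacting carbon gives C9 with a charge of -0.14 e at the transition state of the methylthio member, next to C9 with a charge of -0.16 e at the transition state of the nitro member. That leaves the atom that carries the varied group. In rising order of the charge on C1 at the transition state: the methylthio member, -0.22 e; the nitro member, -0.09 e, and the methyl member, -0.07 e, about the same; the methoxy member, 0.11 e. Does the charge on C1 go along with the barrier? Among the four members, in two of the four pairs that differ in both, the lower barrier in electronic energy above the separated molecules at ωB97M-V/def2-TZVP//B3LYP-D3(BJ)/def2-SVP in the gas phase goes with the more negative charge on C1 at the transition state, in the other two with the more positive: the two do not go one way together; in one further pair the barrier differs though that charge does not.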